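Look at the reacting atoms in `[CH:4]1=[N:8][CH2:2][CH2:1]1>>[CH:4]([N:8]=[CH2:2])=[CH2:1]` and the inventory is a plain one: hydrogens, and the ring atoms themselves. C4 carries one hydrogen, C1 and C2 are methylene carbons with two hydrogens each, and N8 carries none. There is no alkyl group, no aryl group, no ester or cyano group on the ring or next to it. Every heavy atom in the molecule is a reacting atom: three carbons and one nitrogen, all of them in the ring. The reactant `[CH:4]1=[N:8][CH2:2][CH2:1]1` is a four-membered ring holding one carbon-nitrogen double bond, between C4 and N8. The product `C=CN=C` is an open chain of the same four heavy atoms, carrying the same five hydrogens.

The step drawn here, read from left to right, is a four-electron ring opening of a 1-azetine.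

Walk round the ring of the reactant as a chemist checks a drawing. N8 is joined to C4 by the double bond and to C2 by a single bond. C2 is joined to C1, and C1 closes the ring back to C4. The bond that breaks is C1-C2, the link between the two methylene carbons, and it is the one ring bond that touches neither C4 nor N8. With that link gone, the ring is open. C1-C4 rises to a double bond, which leaves C1 as a terminal methylene on C4. N8-C2 rises to a double bond, which leaves C2 as a terminal methylene on N8. C4-N8 drops to a single bond. Read the product from one end: C1 is double-bonded to C4, C4 is single-bonded to N8, and N8 is double-bonded to C2. The reactant has one double bond and the product has two. Every bond of the chain joins atoms that are already bonded in the ring, and each hydrogen stays on the atom that carries it in the reactant. A path was followed from the saddle point down to both ends, reaching the ring at one end and the open chain at the other.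

Counted from the minimum at the reactant end of the path, the energies are electronic, at B3LYP-D3(BJ)/def2-SVP in the gas phase; how far a bond has come is measured by the share made of its change in Wiberg bond order from end to end of the path. 34.0 kcal/mol up to the saddle point, -6.4 kcal/mol from end to end of the path. The saddle point has C1-C2 at 2.10 Å (bond order 0.62). There the breaking bond has come 41% of its way; in its class, 284 steps computed alike, the median is 46% and eight of ten lie between 44% and 50%: this step lies under the lower end of that span. Of these steps the half with a reaction energy of -6.2 kcal/mol or under has its saddle points at a median of 45%, the other half at 47%: in this class the bonds have come less far at the saddle points of the more downhill steps; this step is of the more downhill half. Three classes, computed alike and ordered by their median reaction energies, each with that median and, behind it, the median of how far the bonds have come at its saddle points: 45 steps of the kind an addition of a singlet carbene to an alkyne (a cyclopropene forms): -66.8 kcal/mol, 26%; 97 steps of the kind a transfer of two hydrogens from an amine borane to a carbonyl group: -15.3 kcal/mol, 38%; this step's own class, 284 steps: -6.2 kcal/mol, 46%. In this step's class the bonds have come within 4 points of the class's median in eight of ten or more of the steps: so much to allow for on a next step of the class; less far the more downhill that next step is.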